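Look at the groups on and next to the reacting atoms in `C/[N:2]=[CH:9]/[C:6](C1CC1)=[N+:5]=[N-:3]>>C[n:2]1[cH:9][c:6](C2CC2)[n:5][n:3]1`. As drawn, from left to right, this step is a ring closure of an alpha-diazoimine to a 1,2,3-triazole. What do you have on the left? An open chain: N2 carries a methyl group and is double-bonded to C9, which carries one hydrogen. C9 is joined to C6, and C6 carries a cyclopropyl group and the diazo unit, with N5 in the middle under a formal plus charge and N3 at the end under a formal minus charge. Which atoms have to meet? N2 and the terminal N3. N2-N3 forms, N2-C9 and C6-N5 drop to single bonds, and C9-C6 rises to a double bond. What is new on the right? The formal charges are gone, and a ring of five atoms stands there, with N2 bearing its methyl group between C9 and N3. Geometries from B3LYP-D3(BJ)/def2-SVP; on them electronic energies in the gas phase, barriers from the reactant at its lowest located minimum. -0.2 kcal/mol: by so much this step's barrier moves from B3LYP/def2-SVP, 8.8 kcal/mol, to B3LYP-D3(BJ)/def2-SVP, 8.6 kcal/mol. Computed alike, 92 steps of its class show a median move of -0.7 kcal/mol; eight of ten of those steps lie between -1.1 kcal/mol and 0.0 kcal/mol: this step lies inside that span. For a next step computed alike expect the barrier at B3LYP-D3(BJ)/def2-SVP within 0.7 kcal/mol of its barrier at B3LYP/def2-SVP plus the class's median: the sum lay that near in eight of ten or more of the steps counted. By themselves this step's two barriers differ by 0.2 kcal/mol; the sum with the median, 8.1 kcal/mol, is 0.5 kcal/mol off, within the allowance; for this one step adding the median widens the miss. This step belongs to the 92 steps counted.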